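In `C[C:9]([CH:3]=[CH2:7])=[CH2:8].C1CC[C:4](=[S:1])C1>>C[C:9]1=[CH:3][CH2:7][C:4]2(CCCC2)[S:1][CH2:8]1` the bonds to be made are C7-C4 and C8-S1. No bond is drawn as breaking, and C4-S1 drops to a single bond.

As drawn, from left to right, this step is a hetero-Diels-Alder reaction of a diene with a thiocarbonyl compound.

What does each molecule bring to those two new bonds? The diene `[CH2:7]=[CH:3][C:9](=[CH2:8])C` is a chain of four carbons, C8, C9, C3 and C7, drawn with double bonds at C9-C8 and C7-C3. Its two ends, C7 and C8, are methylene ends, C3 bears one hydrogen, and C9 bears a methyl group. The thiocarbonyl compound `[S:1]=[C:4]1CCCC1` is a five-membered carbon ring, and C4, a member of that ring, carries S1 through a double bond.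

What becomes of the bonds inside the diene chain? C7-C3 drops to a single bond, C9-C8 drops to a single bond, and C3-C9 rises to a double bond.

What is new in the product? The molecule `C[C:9]1=[CH:3][CH2:7][C:4]2(CCCC2)[S:1][CH2:8]1` holds a new six-membered ring containing sulfur, joined in a spiro fashion to the five-membered ring at C4. C4 now bears S1, C7 and its two ring neighbours, and S1 links C4 to C8.

In this class two molecules meet at the saddle point; its barriers here are measured from the separated molecules, at B3LYP-D3(BJ)/def2-SVP, on that level's own geometries and harmonic frequencies, each gas ideal at 1 atm, 298.15 K. To the electronic barrier are added the changes in zero-point energy and thermal enthalpy and the entropy term, which is minus the temperature times the change in entropy. This step's barrier goes from 10.2 kcal/mol in electronic energy to 24.0 kcal/mol in free energy: by +13.8 kcal/mol. Taken alone the entropy term amounts to +12.8 kcal/mol; joining two freely moving molecules into one unit at the saddle point trades translation and rotation for vibration.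

The corrections of 148 counted steps of the class have a median of +14.7 kcal/mol; four fifths lie from +13.8 kcal/mol to +15.8 kcal/mol; the step told here lies at the lower end of that range. Once 14.7 kcal/mol was added, the electronic barrier came within the margin, 1.1 kcal/mol, of the barrier in free energy in at least four of five counted steps; estimate a further step likewise. This step's own sum, 24.9 kcal/mol, misses the computed 24.0 kcal/mol by 0.9 kcal/mol: inside the margin.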